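Could you walk me through this reaction along its path, from one end to the other?

Gladly. We begin with the drawing: `C/[N:7]=[N+:6](\C)[N-:5]c1cccc(F)c1.Cl[C:9]#[CH:2]>>C[N:7]1[N:6](C)[N:5](c2cccc(F)c2)[CH:2]=[C:9]1Cl`. Take the nitrogen partner, `C/[N:7]=[N+:6](\C)[N-:5]c1cccc(F)c1`. It holds a chain of three nitrogens. N7 carries a methyl group and is drawn with a double bond to N6. N6 carries the second methyl group and a formal positive charge. N5 carries a formal negative charge and a phenyl ring, with a fluorine meta to the nitrogen. The other partner, `[CH:2]#[C:9]Cl`, has two carbons joined by a triple bond: C9 carries the chlorine and C2 carries a hydrogen.

Now read the right-hand side, `C[N:7]1[C:9](Cl)=[CH:2][N:5](c2cccc(F)c2)[N:6]1C`. Two bonds form, N7-C9 and N5-C2. The product has a ring of five atoms. Going round it, one meets N7, N6, N5, C2 and C9. The chlorine-bearing carbon is now bonded to the nitrogen with a methyl group, and the carbon with the hydrogen is bonded to the nitrogen with the phenyl ring. The right-hand side carries no formal charges. N7-N6 drops to a single bond. C9-C2 is drawn triple on the left and double on the right.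

The step drawn here, read from left to right, is a 1,3-dipolar cycloaddition of an azimine to an alkyne.

From here on we need the calculation. The level is B3LYP-D3(BJ)/def2-SVP in the gas phase and the energies are given in electronic energy, unless something else is named; a barrier is counted from the complex of the two partners. Also, by bond order is meant the Wiberg bond order in the IAO basis. The path has a single stage.

Where does the transition state lie? The transition state comes at 41% of the stretch of the path in which the bonds change. Look at N7-C9 and N5-C2 at that point: at 41% of the stretch of the path in which the bonds change the electronic energy at B3LYP-D3(BJ)/def2-SVP in the gas phase is 13.5 kcal/mol above the complex of the two partners, with N7-C9 at 2.20 Å (bond order 0.30), N5-C2 at 2.18 Å (0.30).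

How far have the two new bonds come there? The two forming bonds have made 28% of their change in bond order at the transition state, on average: by that measure (under 40% early, over 60% late) it is early; where it lies on the way, in per cent of the stretch, is another measure.

How high is the barrier? In the calculation the climb comes to a barrier of 13.5 kcal/mol in electronic energy above the complex of the two partners at B3LYP-D3(BJ)/def2-SVP in the gas phase. Right beside it stands a barrier of 16.6 kcal/mol in electronic energy above the complex of the two partners at ωB97M-V/def2-TZVP//B3LYP-D3(BJ)/def2-SVP in the gas phase.

Go on past the transition state and turn back to C9 and C2, the two carbons of the alkyne. At 74% of the stretch of the path in which the bonds change the electronic energy at B3LYP-D3(BJ)/def2-SVP in the gas phase is 4.3 kcal/mol below the complex of the two partners, with N7-C9 at 1.75 Å (bond order 0.78), N5-C2 at 1.86 Å (0.73). At 74% of that stretch the path is not yet at its end: the energy there lies 54.8 kcal/mol above the minimum at the product end of the path. The step has a reaction energy in electronic energy between the minima at the two ends of the path at B3LYP-D3(BJ)/def2-SVP in the gas phase that comes to -59.1 kcal/mol.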